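In `N#C[C:7]1(C#N)[CH2:8][N:9]1c1ccc(-c2cccnc2)cc1>>N#C[C-:7](C#N)[N+:9](c1ccc(-c2cccnc2)cc1)=[CH2:8]`, C7-C8 breaks and N9-C8 rises to a double bond, and no bond forms between atoms that were apart. The starting material is built around a three-membered ring of two carbons and one nitrogen. C7 is the ring carbon that holds two cyano groups and carries no hydrogen. C8 is the other ring carbon, a plain methylene with two hydrogens and no further group. N9 is the ring nitrogen, and its third bond goes out to a benzene ring. That benzene ring carries a pyridine ring in the position para to N9. The pyridine is attached through a carbon one atom removed from its ring nitrogen, and that nitrogen has no substituent. With the ring open, the product is a chain of three atoms running from C7 through N9 to C8. C7 now bears a formal negative charge, N9 a formal positive charge, and C8 is a methylene end on N9.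

49 reactions that we have computed ourselves make up a card (the numbers of one class's reactions, counted together) of this reaction's class: each is, as drawn, a ring opening of an aziridine to an azomethine ylide; all of them start from an aziridine-2,2-dicarbonitrile with an aryl or hetaryl group on nitrogen. Electronic energies throughout, at ωB97M-V/def2-TZVP//B3LYP-D3(BJ)/def2-SVP in the gas phase; barriers are measured from the minimum at the reactant end of the path. The card's barriers have a median of 32.6 kcal/mol; eight of ten lie between 32.1 kcal/mol and 33.5 kcal/mol. How far the median of the others carries as an estimate, the members show: left out in turn and given it, they are missed by 0.6 kcal/mol on the mean; for 98% of them it lies within two kcal/mol. Estimated from the other members alone, this reaction's barrier is 32.6 kcal/mol. This reaction's own calculation finds a barrier of 32.6 kcal/mol. The range of eight in ten of the card's barriers has this one inside it. Estimate and calculation agree to the tenth, where the card's mean error is 0.6 kcal/mol. At the saddle point, C7-C8 spans 2.00 Å to 2.02 Å over the card's middle eight tenths, is estimated at 2.01 Å and calculated at 2.01 Å.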